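Start with the drawing, the one thing here that asks for no trust: `COC(=O)C[NH2+:1][BH3-:5].FC(F)C[CH:3]=[O:7]>>COC(=O)C[NH:1][BH2:5].FC(F)C[CH2:3][OH:7]`. On the left, N1 bears two hydrogens, H1 among them, a bond to B5, and a methylene group that leads on to the ester group; N1 carries the formal positive charge. B5 bears three hydrogens, H5 among them, and carries the formal negative charge. In the second molecule C3 is the aldehyde carbon, doubly bonded to O7, with a methylene group next to it and the difluoromethyl group beyond that. The drawing fixes the changes of partner: H1-O7 and H5-C3 form, H1-N1 and B5-H5 break, and C3-O7 drops to a single bond. As drawn, from left to right, this step is a transfer of two hydrogens from an amine borane to a carbonyl group.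

How high is the saddle point of this step? In which kind of energy, and counted from where? Any figure quoted for it has to carry those answers with it. The convention comes ahead of the figures: here the level is ωB97M-V/def2-TZVP//B3LYP-D3(BJ)/def2-SVP in the gas phase, energies are told in electronic energy and a barrier is measured from the separated molecules, save where something else is named. The calculation assigns the step a barrier that comes to 3.2 kcal/mol above the separated molecules, in electronic energy at ωB97M-V/def2-TZVP//B3LYP-D3(BJ)/def2-SVP in the gas phase.

What does the zero-point energy do to that figure? The step now shows a barrier that comes to 3.4 kcal/mol above the separated molecules, in electronic energy with zero-point energy at ωB97M-V/def2-TZVP//B3LYP-D3(BJ)/def2-SVP in the gas phase. And the enthalpy? Here the saddle point stands at a barrier that comes to 2.4 kcal/mol above the separated molecules, in enthalpy at ωB97M-V/def2-TZVP//B3LYP-D3(BJ)/def2-SVP in the gas phase. The free energy of activation is the difference in Gibbs energy between the saddle point and the starting state, the quantity that enters the rate constant of the step. What is its value? The step has a barrier that comes to 17.0 kcal/mol above the separated molecules, in free energy (harmonic, 1 atm) at ωB97M-V/def2-TZVP//B3LYP-D3(BJ)/def2-SVP in the gas phase. Does the treatment of the low modes matter? With that treatment changed, the step has a barrier that comes to 17.6 kcal/mol above the separated molecules, in free energy (low modes after Grimme, 1 atm) at ωB97M-V/def2-TZVP//B3LYP-D3(BJ)/def2-SVP in the gas phase. One choice remains open, the standard state. With the harmonic modes, the calculation arrives at a barrier that comes to 15.1 kcal/mol above the separated molecules, in free energy (harmonic, 1 M) at ωB97M-V/def2-TZVP//B3LYP-D3(BJ)/def2-SVP in the gas phase. With the low modes treated as before, it arrives at a barrier that comes to 15.7 kcal/mol above the separated molecules, in free energy (low modes after Grimme, 1 M) at ωB97M-V/def2-TZVP//B3LYP-D3(BJ)/def2-SVP in the gas phase.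

Every one of these figures starts from the separated molecules. What happens when the count starts from the complex that the two partners form? In electronic energy the step then has a barrier that comes to 13.8 kcal/mol above the complex of the two partners, in electronic energy at ωB97M-V/def2-TZVP//B3LYP-D3(BJ)/def2-SVP in the gas phase. The free energy on that footing, with the same low-mode treatment and standard state, gives a barrier that comes to 14.0 kcal/mol above the complex of the two partners, in free energy (low modes after Grimme, 1 M) at ωB97M-V/def2-TZVP//B3LYP-D3(BJ)/def2-SVP in the gas phase. How far apart do the two zeros lie in the calculation that supplied the geometries? Counted from the complex of the two partners the barrier in electronic energy at B3LYP-D3(BJ)/def2-SVP in the gas phase is 13.8 kcal/mol higher than counted from the separated molecules. Keep basis-set superposition in mind: with a double-zeta basis, partners that sit close use each other's basis functions, so the complex and the saddle point both come out a few kcal/mol too low relative to the separated molecules.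

Where does the step lead? The path shows a -22.7 kcal/mol reaction energy between the minima at the two ends of the path, in electronic energy at B3LYP-D3(BJ)/def2-SVP in the gas phase. The step has a -22.0 kcal/mol reaction energy between the minima at the two ends of the path, in electronic energy at ωB97M-V/def2-TZVP//B3LYP-D3(BJ)/def2-SVP in the gas phase.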